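The ethyl member: `CC[C:9](=[CH2:4])[CH:5]=[O:1].C1[CH:7]=[CH:8]1>>CC[C:9]1=[CH:5][O:1][C@@H:8]2C[C@@H:7]2[CH2:4]1`

The chloro member: `Cl[C:9](=[CH2:4])[CH:5]=[O:1].C1[CH:7]=[CH:8]1>>Cl[C:9]1=[CH:5][O:1][C@H:8]2C[C@H:7]2[CH2:4]1`

The pair shown is made of two reactions of a single class: from left to right as drawn, a hetero-Diels-Alder reaction of a heterodiene with an alkene each time.

One group is changed: the ethyl member has an ethyl group on C9, and the chloro member has a chlorine atom there. The left-hand side of each reaction holds two molecules: cyclopropene, with its double bond C7-C8, and an open-chain aldehyde in which C5-O1 is the carbonyl and C9, joined to C5, carries a double bond to the methylene carbon C4. The right-hand side holds one molecule, a six-membered ring of O1, C5, C9, C4, C7 and C8 with a three-membered ring fused on at C7-C8. C4-C7 forms and O1-C8 forms. C4-C9 drops to a single bond, C5-O1 drops to a single bond and C7-C8 drops to a single bond, while C9-C5 rises to a double bond. The changed group sits on C9 on both sides, directly on an atom whose bonds change.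

A reaction energy is, for both members, the difference between the separate, relaxed molecules of the two sides, left-hand side subtracted from right-hand side; lower means more negative or less positive, and a lower member is named only where the two differ by more than 1.0 kcal/mol; gas phase and electronic energy are common to the four reaction energies; at neither level is a structure relaxed again: reactants and products stand as optimised at B3LYP-D3(BJ)/def2-SVP. The ethyl member's reaction energy at B3LYP/def2-SVP amounts to -49.1 kcal/mol, the chloro member's to -52.3 kcal/mol; the two differ by 3.2 kcal/mol, with the chloro member the lower. Taken at B3LYP-D3(BJ)/def2-SVP, the reaction energy is -54.7 kcal/mol in the ethyl member's case and -57.9 kcal/mol in the chloro member's, so that the chloro member lies 3.2 kcal/mol lower. Subtracting the ethyl member's reaction energy from the chloro member's gives the energy of a formal exchange: the chloro member's reaction forwards, the ethyl member's backwards. The ethyl member's reaction energy shifts by -5.6 kcal/mol between B3LYP/def2-SVP and B3LYP-D3(BJ)/def2-SVP; the chloro member's shifts by -5.6 kcal/mol: the difference stays at -3.2 kcal/mol, the same to the tenth. In this class, where 112 pairs of 141 reactions are counted, a pair's difference changes by a median of 0.2 kcal/mol, against 6.6 kcal/mol for a reaction energy alone, both as sizes; in eight pairs out of ten the change is 0.3 kcal/mol or less; 83 pairs can be ranked at B3LYP/def2-SVP, and at B3LYP-D3(BJ)/def2-SVP the ranking is unchanged in 76, reversed in none and lost, as too close, in 7; this pair is part of that count. Looking ahead to the next pair of this class, take the difference at B3LYP-D3(BJ)/def2-SVP to be its value at B3LYP/def2-SVP: within 0.3 kcal/mol of that value eight times out of ten; the lower member stays the lower in 76 of 83 pairs that can be ranked; the 0.2 kcal/mol of a difference compares with 6.6 kcal/mol for a reaction energy on its own: at least double; the counts compare one setting with the other and give no verdict on either level. The rule holds exactly here: the difference is the same to the tenth at both settings; at B3LYP/def2-SVP as at B3LYP-D3(BJ)/def2-SVP, the lower reaction energy belongs to the chloro member.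

How often such an estimate holds was counted on some computed cases of the class; for further cases it may hold less often.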